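I start with the drawing: `FC(F)(F)[C:5]([CH:3]=[CH2:2])=[CH2:7].CCC(=O)/[CH:8]=[CH:6]/C>>CCC(=O)[C@H:8]1[CH2:2][CH:3]=[C:5](C(F)(F)F)[CH2:7][C@@H:6]1C`. On the left, the trifluoromethyl group stands on C5. C5 is double-bonded to the methylene end C7 and single-bonded to C3, and C3 is double-bonded to the methylene end C2. In the other molecule, the propanoyl group stands on C8, the methyl group stands on C6, and C8 and C6 are joined by a double bond.

Now I compare both sides. Two bonds form: C2-C8 and C7-C6. C3-C5 rises to a double bond. C2-C3, C5-C7 and C8-C6 each drop to a single bond. The product has a six-membered ring, with the trifluoromethyl group still on C5, the propanoyl group on C8 and the methyl group on C6.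

The step drawn here, read from left to right, is a Diels-Alder reaction.

I fix the shape next. The saddle point is exo, with the propanoyl carbonyl group s-cis to the C8-C6 double bond, and its reacting atoms form a ring of six atoms. The saddle point and the minima on both sides were optimised at B3LYP-D3(BJ)/def2-SVP, in gas phase. Every other level here is a single point on those geometries.

That leaves three open questions. What does going to each other level do to the barrier? How high is the barrier at each level? What reaction energy does each level give?

One convention comes in here: unless something else is named, barriers are counted from the separated molecules and given in electronic energy, in the gas phase, at B3LYP-D3(BJ)/def2-SVP.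

I take the shifts one level at a time. Going from B3LYP-D3(BJ)/def2-SVP to B3LYP/6-31G(d)//B3LYP-D3(BJ)/def2-SVP, in electronic energy in the gas phase, raises the barrier, counted from the separated molecules, by 11.0 kcal/mol. Now for the remaining level. Going from B3LYP-D3(BJ)/def2-SVP to ωB97X-D/def2-SVP//B3LYP-D3(BJ)/def2-SVP, in electronic energy in the gas phase, raises the barrier, counted from the separated molecules, by 3.8 kcal/mol.

Next I write down the barriers themselves. With the saddle point and the minima on both sides kept as optimised at B3LYP-D3(BJ)/def2-SVP, the barrier in electronic energy above the separated molecules in the gas phase comes to 8.8 kcal/mol at B3LYP-D3(BJ)/def2-SVP, 19.8 kcal/mol at B3LYP/6-31G(d) and 12.6 kcal/mol at ωB97X-D/def2-SVP.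

The third question remains, and I keep the same order of levels. I begin with a -46.5 kcal/mol reaction energy in electronic energy between the separate, relaxed molecules of the two sides at B3LYP-D3(BJ)/def2-SVP in the gas phase. Next comes a -37.1 kcal/mol reaction energy in electronic energy between the separate, relaxed molecules of the two sides at B3LYP/6-31G(d)//B3LYP-D3(BJ)/def2-SVP in the gas phase. The list closes with a -54.8 kcal/mol reaction energy in electronic energy between the separate, relaxed molecules of the two sides at ωB97X-D/def2-SVP//B3LYP-D3(BJ)/def2-SVP in the gas phase. Outside that comparison, for steps of this kind the more reliable ωB97M-V/def2-TZVP puts the reaction energy about 6 kcal/mol higher than ωB97X-D/def2-SVP does, which would make it about -49 kcal/mol for this step. ωB97M-V/def2-TZVP also gives this step a barrier of 15.7 kcal/mol.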